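`C[N-:1][N+:2]#[C:4]C(F)(F)F.CN(C)[C:6]#[N:7]`

The ring in which the bonds change has five atoms, N1, N2, C4, N7 and C6, and the reaction as drawn labels each of them: `C[N-:1][N+:2]#[C:4]C(F)(F)F.CN(C)[C:6]#[N:7]>>CN(C)[c:6]1[n:1](C)[n:2][c:4](C(F)(F)F)[n:7]1`.

As drawn, from left to right, this step is a 1,3-dipolar cycloaddition of a nitrile imine to a cyano group.

Which molecule brings which atoms? The first reactant, `C[N-:1][N+:2]#[C:4]C(F)(F)F`, brings a chain of three: N1, N2 and C4. N1 bears a methyl group and a formal negative charge, N2 bears a formal positive charge, and C4 bears a trifluoromethyl group. The second reactant, `CN(C)[C:6]#[N:7]`, brings two atoms: C6 and N7, the carbon and the nitrogen of the cyano group. A dimethylamino group sits on C6, and N7 carries no substituent.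

Which bonds are new on the product side? Two bonds form, and each joins one molecule to the other. C4-N7 forms at one end of the chain, and N1-C6 forms at the other end.

Which bonds are gone? C4-N2 is drawn triple in the nitrile imine, and N7-C6 is drawn triple in the cyano group; these two triple bonds are gone. In the product, `CN(C)[c:6]1[n:1](C)[n:2][c:4](C(F)(F)F)[n:7]1`, both atom pairs lie in the ring, and a drawing with localised bonds has each pair joined by a double bond.

What becomes of the formal charges? The product as drawn is one neutral molecule, with a ring of three nitrogen atoms and two carbon atoms, and the charges on N1 and N2 are absent from it.

Throughout this class two molecules become one; energies, geometries and harmonic frequencies alike come from B3LYP-D3(BJ)/def2-SVP, gas phase; each reaction energy is the difference between the separate, relaxed molecules of the two sides: what the product side has, less what the reactant side has.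

In electronic energy the reaction energy is -89.5 kcal/mol, with zero-point energy -84.3 kcal/mol: this step's correction comes to +5.2 kcal/mol.

Every vibration keeps some energy even at absolute zero, its zero-point energy; where two molecules join, part of their translation and rotation turns into new vibrations, which add to the product side's zero-point energy.

Across all classes, over 22,029 computed steps in which two molecules become one (none larger than 28 non-hydrogen atoms), the median correction is +4.5 kcal/mol, four in five from +3.4 kcal/mol to +5.6 kcal/mol; so a step of no known class is estimated by its electronic reaction energy plus 4.5 kcal/mol, with 1.1 kcal/mol as the margin. That count is mostly of cycloadditions, though, and a whole class of any kind can lie outside its margin.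

Set apart as this class, 63 counted steps show a median correction of +5.4 kcal/mol, with +5.0 kcal/mol to +6.5 kcal/mol for four in five; this step's own correction lies inside that range.

For a further step of the class: add 5.4 kcal/mol to its electronic reaction energy to obtain the one with zero-point energy; margin 1.1 kcal/mol (how far that range reaches from its median); a margin here is on the correction alone, not on the reaction energy's own accuracy.

Worked on this step, the rule by the count of molecules gives -85.0 kcal/mol; computed: -84.3 kcal/mol; 0.7 kcal/mol apart, inside the count's margin of 1.1 kcal/mol.

By the class's median, -89.5 kcal/mol plus 5.4 kcal/mol, the estimate for this step is -84.1 kcal/mol: a gap of 0.2 kcal/mol to the computed -84.3 kcal/mol, inside the class's margin of 1.1 kcal/mol; on this step the class's rule is the closer of the two.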